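I start with what is drawn: `N#CC[N:7]=[N+:4]=[N-:8].COCC[C:1]#[CH:2]>>COCC[c:1]1[n:8][n:4][n:7](CC#N)[cH:2]1`. N7 of the azide carries a methylene group with a cyano group on it. N8 is the terminal nitrogen, with no group on it. On the alkyne, C1 carries a two-carbon chain that ends in a methoxy group, and C2 carries a hydrogen. I pair the atoms by reading the product. N7-C2 forms. N8-C1 forms. That makes two new bonds, and N4 stays between N7 and N8. The product is a ring of five atoms, three nitrogens and two carbons, with the chain on one ring carbon and the methylene group on one ring nitrogen.

The step drawn here, read from left to right, is a 1,3-dipolar cycloaddition of an azide to an alkyne.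

Now I fix the geometries. I take the saddle point and the minima on both sides as optimised at B3LYP-D3(BJ)/def2-SVP. Every other level I use is a single point on those geometries. That leaves me three questions. How high is the barrier at the geometry's own level? What shift do PBE0-D3(BJ)/def2-SVP and M06-2X/6-31G(d) bring against it? What does the reaction energy come to at each level?

I settle the convention before any energy: unless something else is named, barriers are counted from the separated molecules and given in electronic energy, in the gas phase, at B3LYP-D3(BJ)/def2-SVP.

I begin with the geometry's own level. The step has a barrier of 13.8 kcal/mol at B3LYP-D3(BJ)/def2-SVP in the gas phase, in electronic energy, above the separated molecules. For the step as a whole I write down a reaction energy of -76.2 kcal/mol at B3LYP-D3(BJ)/def2-SVP in the gas phase, in electronic energy, between the separate, relaxed molecules of the two sides.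

The next level shares its basis set with the geometry's level. I take it now. For the saddle point it gives a barrier of 14.2 kcal/mol at PBE0-D3(BJ)/def2-SVP//B3LYP-D3(BJ)/def2-SVP in the gas phase, in electronic energy, above the separated molecules. For the whole step I note a reaction energy of -85.5 kcal/mol at PBE0-D3(BJ)/def2-SVP//B3LYP-D3(BJ)/def2-SVP in the gas phase, in electronic energy, between the separate, relaxed molecules of the two sides. Now the shift: with B3LYP-D3(BJ)/def2-SVP as the reference, PBE0-D3(BJ)/def2-SVP//B3LYP-D3(BJ)/def2-SVP moves the barrier, counted from the separated molecules, by no more than 0.4 kcal/mol, in electronic energy in the gas phase: the two values count as about the same.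

The last level differs from the geometry's level in both functional and basis set. I read the same saddle point there. It has a barrier of 17.9 kcal/mol at M06-2X/6-31G(d)//B3LYP-D3(BJ)/def2-SVP in the gas phase, in electronic energy, above the separated molecules. For the whole step I note a reaction energy of -80.6 kcal/mol at M06-2X/6-31G(d)//B3LYP-D3(BJ)/def2-SVP in the gas phase, in electronic energy, between the separate, relaxed molecules of the two sides. I close with the shift: with B3LYP-D3(BJ)/def2-SVP as the reference, M06-2X/6-31G(d)//B3LYP-D3(BJ)/def2-SVP gives a barrier, counted from the separated molecules, that is 4.1 kcal/mol higher, in electronic energy in the gas phase. Outside that comparison, ωB97M-V/def2-TZVP, which benchmarks usually find more accurate, gives this step a barrier of 20.2 kcal/mol and a reaction energy of -75.0 kcal/mol on the same geometries.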